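Let us put the step on the board: `F[C:6]([CH:3]=[CH2:5])=[CH2:4].CC[CH:1]=[S:7]>>CC[C@H:1]1[CH2:4][C:6](F)=[CH:3][CH2:5][S:7]1`.

We start from the bonds. C4-C1 and C5-S7 have to form, one joining the methylene end beside the fluorinated carbon to the thiocarbonyl carbon, the other joining the remaining methylene end to sulfur. C1-S7 drops to a single bond, and so do C4-C6 and C3-C5. C6-C3 rises to a double bond. The product ring holds six atoms, S7, C1, C4, C6, C3 and C5, and the ethyl group stays on C1.

The step drawn here, read from left to right, is a hetero-Diels-Alder reaction of a diene with a thiocarbonyl compound.

The saddle point on our board is endo, with ethyl as the reference group, and its reacting atoms form a ring of six atoms. Two things are open. How high does this saddle point stand above the two separated molecules? And which number do we mean when we say "the barrier", given that one saddle point can carry several?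

We need a convention before any energy enters: the setting, unless another is named: electronic energy, ωB97M-V/def2-TZVP//B3LYP-D3(BJ)/def2-SVP, the gas phase, with a barrier measured from the separated molecules. Our starting value is a 9.9 kcal/mol barrier at ωB97M-V/def2-TZVP//B3LYP-D3(BJ)/def2-SVP in the gas phase, in electronic energy, above the separated molecules.

Now we walk through the kinds of energy, keeping the same saddle point and the same separated molecules. The vibrations enter through their zero-point part, and we write down an 11.4 kcal/mol barrier at ωB97M-V/def2-TZVP//B3LYP-D3(BJ)/def2-SVP in the gas phase, in electronic energy with zero-point energy, above the separated molecules. The next entry on the board is a 10.7 kcal/mol barrier at ωB97M-V/def2-TZVP//B3LYP-D3(BJ)/def2-SVP in the gas phase, in enthalpy, above the separated molecules. The comparison also exists at the level of the geometries, where going from electronic energy to enthalpy at B3LYP-D3(BJ)/def2-SVP in the gas phase moves the barrier, counted from the separated molecules, by 0.8 kcal/mol: the two values count as about the same.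

Then we turn to free energy, and the saddle point carries a 24.4 kcal/mol barrier at ωB97M-V/def2-TZVP//B3LYP-D3(BJ)/def2-SVP in the gas phase, in free energy (harmonic, 1 atm), above the separated molecules. At the level of the geometries, going from electronic energy to free energy (harmonic, 1 atm) at B3LYP-D3(BJ)/def2-SVP in the gas phase raises the barrier, counted from the separated molecules, by 14.5 kcal/mol. With the low modes handled separately, we write a 24.7 kcal/mol barrier at ωB97M-V/def2-TZVP//B3LYP-D3(BJ)/def2-SVP in the gas phase, in free energy (low modes after Grimme, 1 atm), above the separated molecules.

The standard state of a free energy for dissolved molecules is the reference concentration at which each species is counted, a set amount per litre. Keeping the harmonic treatment and changing to that reference, we reach a 22.5 kcal/mol barrier at ωB97M-V/def2-TZVP//B3LYP-D3(BJ)/def2-SVP in the gas phase, in free energy (harmonic, 1 M), above the separated molecules. With the low modes after Grimme on the same reference, the walk ends at a 22.8 kcal/mol barrier at ωB97M-V/def2-TZVP//B3LYP-D3(BJ)/def2-SVP in the gas phase, in free energy (low modes after Grimme, 1 M), above the separated molecules.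

Where does the step lead once the ring is closed? We find a -39.5 kcal/mol reaction energy at B3LYP-D3(BJ)/def2-SVP in the gas phase, in electronic energy, between the minima at the two ends of the path. We also find a -42.6 kcal/mol reaction energy at ωB97M-V/def2-TZVP//B3LYP-D3(BJ)/def2-SVP in the gas phase, in electronic energy, between the minima at the two ends of the path.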